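`C/[N:2]=[CH:5]/[C:3](C)=[CH:6]\[O:7][SiH:8](C)C`

How high is the barrier when the silyl group in this molecule passes from O7 to N2?

Start with the drawing: `C/[N:2]=[CH:5]/[C:3](C)=[CH:6]\[O:7][SiH:8](C)C>>C[N:2](/[CH:5]=[C:3](/C)[CH:6]=[O:7])[SiH:8](C)C`. On the left, N2 carries a methyl group and is double-bonded to C5, a carbon with one hydrogen. C5 is joined by a single bond to C3, which carries a methyl group of its own and is double-bonded to C6. C6 bears one hydrogen and a single bond to O7, and O7 carries Si8, a silicon with one hydrogen and two methyl groups. This molecule is an imine at one end of the chain and a silyl enol ether at the other, and N2 and O7 are linked through C5, C3 and C6.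

As drawn, from left to right, this step is a 1,5-shift of a silyl group from oxygen to nitrogen.

One bond forms and one breaks: N2-Si8 forms and O7-Si8 breaks. Along the chain, N2-C5 drops to a single bond, C5-C3 rises to a double bond, C3-C6 drops to a single bond and C6-O7 rises to a double bond. In the product, C6 is an aldehyde carbon, and N2 has three single bonds, to its methyl group, to C5 and to Si8.

One level throughout, B3LYP-D3(BJ)/def2-SVP, geometries and harmonic frequencies included; 298.15 K, an ideal gas at 1 atm; in this class one molecule passes through the saddle point; each barrier is taken from the reactant at its lowest located minimum. To the electronic barrier are added the changes in zero-point energy and thermal enthalpy and the entropy term, which is minus the temperature times the change in entropy. This step's barrier: 4.8 kcal/mol in electronic energy, 8.0 kcal/mol in free energy; the correction is +3.2 kcal/mol. Counted over 65 of the class's steps, the correction has a median of +2.3 kcal/mol; the middle four fifths reach from +1.5 kcal/mol to +3.5 kcal/mol; the step told here lies inside that range. With 2.3 kcal/mol added, the electronic barrier met the barrier in free energy within 1.2 kcal/mol in at least four of five counted steps; the same serves for a further step of the class. This step's own sum, 7.1 kcal/mol, misses the computed 8.0 kcal/mol by 0.9 kcal/mol: inside the margin.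

How often such an estimate holds was counted on some computed cases of the class; for further cases it may hold less often.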